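At first sight of the two molecules the forecaster thought of a concerted group transfer of the ene type, run through a cyclic transition state. Partner A is `O=[CH:3]O`, which bears C3 and H3, and partner B is `C=[C:5]=[N:4][CH:1]=[CH2:9]`, which bears C1, N4, C5 and C9. The reacting atoms form a ring of six: C3, H3, C9, C1, N4 and C5. C5 is the central carbon of the cumulated chain and carries a terminal methylene group, while C9 is the vinyl end, bonded to C1. C3 carries a hydroxyl group and a doubly bonded oxygen, and these stay with it, so the product has a carboxylic acid group on C5 and a methyl group at C9. Two bonds form, C9-H3 and C3-C5, and one breaks, C3-H3. In the same step C5-N4 drops to a single bond, C9-C1 drops to a single bond and C1-N4 rises to a double bond.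

The forecaster reasoned that the bond from C3 to its hydrogen would be strong and of low acidity. The hydroxyl group on C3 should give the transfer of H3 little help. C5 should be the electrophilic site of the cumulated chain, but C3 should be only a weak nucleophile. The forecaster argued from these obstacles toward a figure for the barrier. Bond formation between the two carbons was thought to trail the hydrogen transfer. The forecaster pictured H3 about midway between C3 and C9, with the bond to C3 stretched and the new carbon-carbon contact still long. The forecaster judged that the reorganisation of bonds would have gone far enough at the saddle point for a central transition state.

Turning to the calculation, the path runs in one stage. The optimised saddle point has C3-C5 measuring 2.08 Å at the transition state, against C3-C5 measuring 1.50 Å at the product end of the path. The blind forecast of 2.22 Å for C3-C5 at the transition state was 0.14 Å too long, which counts as a hit. The path starts from C3-H3 measuring 1.11 Å at the reactant end of the path and reaches C3-H3 measuring 1.30 Å at the transition state. On the breaking bond, the forecast of 1.35 Å for C3-H3 was 0.05 Å too long, which counts as a hit. At the receiving carbon the structure shows C9-H3 measuring 1.47 Å, with C9-H3 measuring 1.10 Å at the product end of the path.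

How far have the bonds come at this point? In what follows, bond orders are Wiberg bond orders in the IAO basis and charges are IAO charges, at B3LYP-D3(BJ)/def2-SVP. The saddle point carries a C3-H3 bond order of 0.52 at the transition state, a C9-H3 bond order of 0.36 and a C3-C5 bond order of 0.34. Along the chain of partner B the structure has a C5-N4 bond order of 1.53, a C1-N4 bond order of 1.43 and a C9-C1 bond order of 1.41. At the transition state, C3-H3 and C9-H3 are about equally far along, and the bond order of C9-H3 at the transition state, 0.36, and that of C3-C5, 0.34, are about the same. Measured as progress, C9-H3 has covered 38% of the way to its product bond order at the transition state, C3-C5 has covered 35% of the way to its product bond order and C3-H3 has covered 42% of the way to its product bond order. On average the three forming and breaking bonds stand at 39% of their change in bond order. The blind forecast that the transition state would be central does not hold: the transition state is early.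

Of the two frontier-orbital pairings, the gap from the HOMO of partner B to the LUMO of partner A at B3LYP-D3(BJ)/def2-SVP, 6.2 eV, is smaller than the gap from the HOMO of partner A to the LUMO of partner B at B3LYP-D3(BJ)/def2-SVP, 7.0 eV. What remains is the price of reaching this arrangement. For the energies that come next, unless something else is named, an energy here is an electronic energy at ωB97M-V/def2-TZVP on geometries from B3LYP-D3(BJ)/def2-SVP in the gas phase, and a barrier is counted from the separated molecules. Each partner must first be bent into its saddle-point shape, and the electronic distortion energy of partner A at B3LYP-D3(BJ)/def2-SVP in the gas phase, 19.6 kcal/mol, is smaller than that of partner B, 35.2 kcal/mol. Against that cost stands an electronic interaction energy of -20.3 kcal/mol between the two distorted partners at the transition state at B3LYP-D3(BJ)/def2-SVP in the gas phase. The 19.6 kcal/mol of electronic energy to distort partner A, the 35.2 kcal/mol of electronic energy to distort partner B and the electronic interaction energy of -20.3 kcal/mol between them add up to the barrier of 34.5 kcal/mol in electronic energy above the separated molecules at B3LYP-D3(BJ)/def2-SVP in the gas phase. The climb on the reference energies comes out as a barrier of 41.5 kcal/mol in electronic energy above the separated molecules at ωB97M-V/def2-TZVP//B3LYP-D3(BJ)/def2-SVP in the gas phase. The blind forecast of 33.0 kcal/mol for the barrier in electronic energy above the separated molecules at ωB97M-V/def2-TZVP//B3LYP-D3(BJ)/def2-SVP in the gas phase was 8.5 kcal/mol too low.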